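`CO/[CH:6]=[CH:8]/[CH2:9][B:5](F)F`

In the reactant, boron B5 bears two fluorines and is bonded to the methylene carbon C9. C9 is joined to C8, and C8 is double-bonded to C6, which carries a methoxy group and one hydrogen. The step as drawn is `CO/[CH:6]=[CH:8]/[CH2:9][B:5](F)F>>CO[C@@H:6]([CH:8]=[CH2:9])[B:5](F)F`. B5-C6 forms and B5-C9 breaks; C8-C6 drops to a single bond and C9-C8 rises to a double bond.

As drawn, from left to right, this step is a 1,3-borotropic shift of an allylboron compound.

How high should the climb be? The forecaster pictured a cyclic transition state in which the empty boron orbital bridges both ends of the allyl unit. It reasoned that the barrier would depend on how Lewis-acidic the boron was and how willingly the allyl pi system gave up electrons to it. The forecaster thought that the two fluorines would blunt that acidity by feeding lone-pair density into the empty orbital. It also reasoned that the methoxy group would enrich C6 (a mistake, as in this enol ether it enriches the far carbon, C8) and so help the incoming boron, bringing the barrier down somewhat.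

Which side should lie lower? The forecaster argued that the reactant would enjoy conjugation of the oxygen lone pair with the double bond. It reasoned that the product would trade this for a terminal alkene and would place boron on the carbon bearing the methoxy group. Donation from oxygen to boron was thought to give some compensation, probably mistakenly, as the saturated C6 lies between them and direct donation would need a strained ring. The forecaster concluded that the lost conjugation and the less substituted alkene would weigh heavier, and that the step would run uphill.

What does the calculation say about the climb? Here, barriers are counted from the reactant at its lowest located minimum; unless something else is named they are given in electronic energy, in the gas phase, at ωB97M-V/def2-TZVP//B3LYP-D3(BJ)/def2-SVP. The calculation finds a 40.1 kcal/mol barrier in electronic energy above the reactant at its lowest located minimum at ωB97M-V/def2-TZVP//B3LYP-D3(BJ)/def2-SVP in the gas phase. The blind forecast of 23.0 kcal/mol for the barrier in electronic energy above the reactant at its lowest located minimum at ωB97M-V/def2-TZVP//B3LYP-D3(BJ)/def2-SVP in the gas phase lies 17.1 kcal/mol under the calculated value.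

How does that number behave across levels on the same geometries? With the saddle point and the minima on both sides kept as optimised at B3LYP-D3(BJ)/def2-SVP, the barrier in electronic energy above the reactant at its lowest located minimum in the gas phase comes to 40.3 kcal/mol at B3LYP-D3(BJ)/def2-SVP, 37.4 kcal/mol at M06-2X/6-31G(d), 38.3 kcal/mol at PBE0-D3(BJ)/def2-TZVP, 40.3 kcal/mol at ωB97X-D/6-311+G(d,p) and 40.1 kcal/mol at ωB97M-V/def2-TZVP. The level that optimised the geometries now serves as the reference. In the first comparison, going from B3LYP-D3(BJ)/def2-SVP to M06-2X/6-31G(d)//B3LYP-D3(BJ)/def2-SVP, in electronic energy in the gas phase, lowers the barrier, counted from the reactant at its lowest located minimum, by 2.9 kcal/mol. In the second, going from B3LYP-D3(BJ)/def2-SVP to PBE0-D3(BJ)/def2-TZVP//B3LYP-D3(BJ)/def2-SVP, in electronic energy in the gas phase, lowers the barrier, counted from the reactant at its lowest located minimum, by 2.0 kcal/mol. In the third, going from B3LYP-D3(BJ)/def2-SVP to ωB97X-D/6-311+G(d,p)//B3LYP-D3(BJ)/def2-SVP, in electronic energy in the gas phase, moves the barrier, counted from the reactant at its lowest located minimum, by 0.0 kcal/mol, which counts as about the same.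

Where does the step lead? The path ends with a 10.8 kcal/mol reaction energy in electronic energy between the minima at the two ends of the path at ωB97M-V/def2-TZVP//B3LYP-D3(BJ)/def2-SVP in the gas phase. The same path shows an 11.7 kcal/mol reaction energy in electronic energy between the minima at the two ends of the path at B3LYP-D3(BJ)/def2-SVP in the gas phase. The two sides show an 8.4 kcal/mol reaction energy in electronic energy between the separate, relaxed molecules of the two sides at ωB97M-V/def2-TZVP//B3LYP-D3(BJ)/def2-SVP in the gas phase. The blind forecast of 4.0 kcal/mol for the reaction energy in electronic energy between the separate, relaxed molecules of the two sides at ωB97M-V/def2-TZVP//B3LYP-D3(BJ)/def2-SVP in the gas phase lies 4.4 kcal/mol under the calculated value.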